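`[CH2:3]=[O+:1][O-:6].N#Cc1ccc([CH:4]=[CH2:5])cc1>>N#Cc1ccc([CH:4]2[CH2:3][O:1][O:6][CH2:5]2)cc1`

`[CH2:3]=[O+:1][O-:6].COc1cccc([CH:4]=[CH2:5])c1>>COc1cccc([CH:4]2[CH2:3][O:1][O:6][CH2:5]2)c1`

The pair shown is made of two reactions of a single class: from left to right as drawn, a 1,3-dipolar cycloaddition of a carbonyl oxide to an alkene each time.

The 4-cyanophenyl member and the 3-methoxyphenyl member share one left-hand molecule, the carbonyl oxide, in which the methylene carbon C3 is doubly bonded to the positively charged O1, and O1 carries the negatively charged O6. Its partner on the left-hand side of each member is an alkene with a methine carbon C4, which bears an aromatic ring, and a methylene carbon C5. The right-hand side of each member is one molecule with a five-membered ring of three carbon atoms and two adjacent oxygen atoms. The ring order is C4, C3, O1, O6, C5. Two bonds are new on the right-hand side: C3-C4 and O6-C5. C3-O1 drops to a single bond, C4-C5 drops to a single bond, and the formal charges on O1 and O6 are gone. The changed group is the aryl group on C4: 4-cyanophenyl in one member, 3-methoxyphenyl in the other. On both sides it sits on C4 itself, an atom whose bonds change. Within that group, the cyano group stands para and the methoxy group meta to the ring carbon joined to C4, each further off from the atoms whose bonds change.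

Lower means more negative or less positive, and a lower member is named only where the two differ by more than 1.0 kcal/mol; both reaction energies are defined alike: the difference between the separate, relaxed molecules of the two sides, with the left-hand side subtracted; reactants and products keep their gas-phase structures, and the solvent model is applied to these in a single-point calculation; the level B3LYP-D3(BJ)/def2-SVP and electronic energy are common to the four reaction energies. The 4-cyanophenyl member has a reaction energy of -64.3 kcal/mol in the gas phase, the 3-methoxyphenyl member one of -65.4 kcal/mol: the 3-methoxyphenyl member is lower in reaction energy by 1.1 kcal/mol. The 4-cyanophenyl member's reaction energy in a conductor-like polarizable continuum model of toluene amounts to -62.1 kcal/mol, the 3-methoxyphenyl member's to -62.8 kcal/mol; the two differ by 0.7 kcal/mol: too close to call. Run the 3-methoxyphenyl member's reaction forwards and the 4-cyanophenyl member's backwards, on paper: the energy of that exchange is the 3-methoxyphenyl member's reaction energy less the 4-cyanophenyl member's. Putting the conductor-like model of toluene in place of the gas phase shifts the 4-cyanophenyl member's reaction energy by +2.2 kcal/mol and the 3-methoxyphenyl member's by +2.6 kcal/mol; the difference was -1.1 kcal/mol and becomes -0.7 kcal/mol: a change of 0.4 kcal/mol. From 175 reactions of this class 196 pairs were formed and counted: 0.3 kcal/mol is the median size of a difference's change, 2.3 kcal/mol that of a reaction energy's shift; in eight pairs out of ten the change is 0.6 kcal/mol or less; 136 pairs can be ranked in the gas phase, and in the conductor-like model of toluene the ranking is unchanged in 130, reversed in none and lost, as too close, in 6; that count includes this pair. In the case of one more pair from this class, no correction is applied: the difference in the gas phase is taken over in the conductor-like model of toluene, and eight times out of ten that misses by 0.6 kcal/mol or less; the ranking is kept in 130 of 136 ranked pairs; for a single reaction energy the median shift is 2.3 kcal/mol, two times the difference's 0.3 kcal/mol or more; whether the continuum model is right in itself, these counts do not say. In this pair the difference changes by 0.4 kcal/mol, within the rule's 0.6 kcal/mol; and a ranking is possible in the gas phase (the 3-methoxyphenyl member lower) but not in the conductor-like model of toluene.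

How often such an estimate holds was counted on some computed cases of the class; for further cases it may hold less often.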